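`C/[N:5]=[C:3](\C(F)(F)F)[O:8][c:7]1ccccc1`

A: Take the group on C3, the one position that varies. Five groups are tried there: trifluoromethyl, cyanomethyl, phenyl, dimethoxymethyl and 3,5-difluorophenyl.

B: What do all five share?

A: The reacting atoms. C3 carries the varied group, a double bond to N5 and a single bond to O8. O8 is joined through C7 to a benzene ring, and N5 carries a methyl group. Written out for the trifluoromethyl member, the step is `C/[N:5]=[C:3](\C(F)(F)F)[O:8][c:7]1ccccc1>>C[N:5]([C:3](C(F)(F)F)=[O:8])[c:7]1ccccc1`. C7-N5 forms, C7-O8 breaks, O8-C3 rises to a double bond and C3-N5 drops to a single bond.

B: Are the methyl group on N5 and the benzene ring on O8 unchanged across the series?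

A: Yes. The variation sits on C3 alone, and C3 is bonded to both N5 and O8. The varied group has no bond to C7.

B: How do the five groups sort as drawn?

A: Into two sets, by the atom joined to C3. In `C/N=C(/Oc1ccccc1)C(F)(F)F`, `C/N=C(\CC#N)Oc1ccccc1` and `C/N=C(/Oc1ccccc1)C(OC)OC` that atom is a saturated carbon, bearing three fluorines, a cyano group or two methoxy groups. In `C/N=C(/Oc1ccccc1)c1ccccc1` and `C/N=C(/Oc1ccccc1)c1cc(F)cc(F)c1` it is a carbon of a benzene ring, and in the second of these the ring bears two fluorine atoms.

B: How high is the climb for each?

A: Barriers are counted from the reactant at its lowest located minimum; unless something else is named they are given in electronic energy, in the gas phase, at ωB97M-V/def2-TZVP//B3LYP-D3(BJ)/def2-SVP. Start from the saturated set: the barrier in electronic energy above the reactant at its lowest located minimum at ωB97M-V/def2-TZVP//B3LYP-D3(BJ)/def2-SVP in the gas phase for the trifluoromethyl member, 43.6 kcal/mol, and that for the cyanomethyl member, 43.9 kcal/mol, are about the same. Pairing across the two sets, the barrier in electronic energy above the reactant at its lowest located minimum at ωB97M-V/def2-TZVP//B3LYP-D3(BJ)/def2-SVP in the gas phase for the dimethoxymethyl member, 41.6 kcal/mol, and that for the 3,5-difluorophenyl member, 41.2 kcal/mol, are about the same. The remaining member comes out with a barrier of 40.2 kcal/mol in electronic energy above the reactant at its lowest located minimum at ωB97M-V/def2-TZVP//B3LYP-D3(BJ)/def2-SVP in the gas phase for the phenyl member. Across all five the calculation spans a range of 3.7 kcal/mol between the lowest and the highest value of the barrier in electronic energy above the reactant at its lowest located minimum at ωB97M-V/def2-TZVP//B3LYP-D3(BJ)/def2-SVP in the gas phase in the series.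

B: Then one quantity at a time. How long is the forming bond at the transition state?

A: In rising order of the length of C7-N5 at the transition state: the phenyl member, 1.82 Å, and the 3,5-difluorophenyl member, 1.83 Å, and the dimethoxymethyl member, 1.84 Å, about the same; the cyanomethyl member, 1.89 Å; the trifluoromethyl member, 1.93 Å.

B: Does the C7-N5 distance go along with the barrier?

A: Among the five members, in every pair that differs in both, the lower barrier in electronic energy above the reactant at its lowest located minimum at ωB97M-V/def2-TZVP//B3LYP-D3(BJ)/def2-SVP in the gas phase goes with the shorter C7-N5 distance at the transition state; in one further pair the barrier differs though that distance does not.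

B: And the breaking bond, C7-O8?

A: In rising order of the length of C7-O8 at the transition state: the phenyl member, 1.69 Å, and the 3,5-difluorophenyl member, 1.71 Å, and the dimethoxymethyl member, 1.72 Å, about the same; the cyanomethyl member, 1.76 Å; the trifluoromethyl member, 1.81 Å.

B: Does the C7-O8 distance go along with the barrier?

A: Among the five members, in every pair that differs in both, the lower barrier in electronic energy above the reactant at its lowest located minimum at ωB97M-V/def2-TZVP//B3LYP-D3(BJ)/def2-SVP in the gas phase goes with the shorter C7-O8 distance at the transition state; in one further pair the barrier differs though that distance does not.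

B: How evenly do the bonds change at the transition state?

A: The bond orders are of Wiberg's kind, in the IAO basis and the charges are IAO charges, at B3LYP-D3(BJ)/def2-SVP. The transition state is central in all five members. The calculation assigns a synchronicity of 0.97 at the transition state of the trifluoromethyl member, a synchronicity of 0.98 at the transition state of the cyanomethyl member and a synchronicity of 0.93 at the transition state of the dimethoxymethyl member. Beside these stand a synchronicity of 0.91 at the transition state of the phenyl member and a synchronicity of 0.91 at the transition state of the 3,5-difluorophenyl member. C7-O8 and C7-N5 are about equally far along at the transition state of the trifluoromethyl member.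

B: What does each product look like, and what does reaching it give?

A: Each product has C3 double-bonded to O8, with N5 carrying both the methyl group and the benzene ring. Forming `C[N:5]([C:3](=[O:8])C(F)(F)F)[c:7]1ccccc1` comes with a reaction energy of -21.6 kcal/mol in electronic energy between the separate, relaxed molecules of the two sides at ωB97M-V/def2-TZVP//B3LYP-D3(BJ)/def2-SVP in the gas phase for the trifluoromethyl member. Reaching `C[N:5]([C:3](=[O:8])CC#N)[c:7]1ccccc1` comes with a reaction energy of -21.1 kcal/mol in electronic energy between the separate, relaxed molecules of the two sides at ωB97M-V/def2-TZVP//B3LYP-D3(BJ)/def2-SVP in the gas phase for the cyanomethyl member. In the set with a ring on C3, `CN(C(=O)c1ccccc1)c1ccccc1` has a reaction energy of -20.1 kcal/mol in electronic energy between the separate, relaxed molecules of the two sides at ωB97M-V/def2-TZVP//B3LYP-D3(BJ)/def2-SVP in the gas phase for the phenyl member. Its partner `CN(C(=O)c1cc(F)cc(F)c1)c1ccccc1` has a reaction energy of -20.5 kcal/mol in electronic energy between the separate, relaxed molecules of the two sides at ωB97M-V/def2-TZVP//B3LYP-D3(BJ)/def2-SVP in the gas phase for the 3,5-difluorophenyl member. Next to these stands a reaction energy of -19.7 kcal/mol in electronic energy between the separate, relaxed molecules of the two sides at ωB97M-V/def2-TZVP//B3LYP-D3(BJ)/def2-SVP in the gas phase for the dimethoxymethyl member.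

B: Does the reaction energy go along with the barrier?

A: Among the five members, in every pair that differs in both, the lower barrier in electronic energy above the reactant at its lowest located minimum at ωB97M-V/def2-TZVP//B3LYP-D3(BJ)/def2-SVP in the gas phase goes with the higher reaction energy between the separate, relaxed molecules of the two sides; in three further pairs the barrier differs though the reaction energy does not.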